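`O=[S@@:9](Cc1ccccc1)[O:8][CH2:1][CH:2]=[CH2:4]>>O=[S:9](Cc1ccccc1)([CH2:4][CH:2]=[CH2:1])=[O:8]`

`COC(=O)c1ccc([S@@:9](=O)[O:8][CH2:1][CH:2]=[CH2:4])cc1>>COC(=O)c1ccc([S:9](=O)([CH2:4][CH:2]=[CH2:1])=[O:8])cc1`

As drawn, from left to right, either reaction is a [2,3] rearrangement of an allyl sulfinate to an allyl sulfone.

The reacting core is the same in the benzyl member and the 4-(methoxycarbonyl)phenyl member. An allyl chain of C1, C2 and C4 is joined through its methylene carbon C1 to O8, and C2 and C4 share a double bond, with C4 as the methylene end of the chain. O8 is joined to S9, which also carries a second oxygen through a double bond and stands as a stereocentre in each reactant as drawn. In each reaction the C4-S9 bond forms and the C1-O8 bond breaks. C4-C2 drops to a single bond, C2-C1 rises to a double bond, and O8-S9 rises to a double bond. At the transition state S9, O8, C1, C2 and C4 form a ring of five atoms.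

The one group that is changed stands on S9, an atom of that ring and the atom at which the new bond forms. In the benzyl member, a methylene carbon links S9 to an unsubstituted phenyl ring. In the 4-(methoxycarbonyl)phenyl member, a ring carbon is bonded directly to S9, and a methyl ester stands para to it on the ring. Each product has S9 bonded to two oxygens, to the varied group and to C4 of an allyl chain whose double bond now joins C1 and C2.

Both levels use one set of geometries, optimised at B3LYP-D3(BJ)/def2-SVP; the two barriers have the same kind of zero: the reactant at its lowest located minimum; every barrier below is an electronic energy in the gas phase; two barriers that lie 1.0 kcal/mol or less apart count as too close to call.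

The benzyl member's barrier stands at 34.2 kcal/mol and the 4-(methoxycarbonyl)phenyl member's at 35.0 kcal/mol at B3LYP-D3(BJ)/def2-SVP: 0.8 kcal/mol apart, and so too close to call.

At ωB97M-V/def2-TZVP one finds a barrier of 34.7 kcal/mol for the benzyl member and of 36.2 kcal/mol for the 4-(methoxycarbonyl)phenyl member; the gap is 1.5 kcal/mol, and the lower barrier is the benzyl member's.

The change from B3LYP-D3(BJ)/def2-SVP to ωB97M-V/def2-TZVP moves the benzyl member's barrier by +0.5 kcal/mol and the 4-(methoxycarbonyl)phenyl member's by +1.2 kcal/mol; taken as the 4-(methoxycarbonyl)phenyl member's barrier less the benzyl member's, the gap is +0.8 kcal/mol at B3LYP-D3(BJ)/def2-SVP and +1.5 kcal/mol at ωB97M-V/def2-TZVP, a move of 0.7 kcal/mol.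

Across 69 counted pairs of 54 reactions in this class, the median size of a barrier's move is 1.2 kcal/mol, that of a gap's move 0.5 kcal/mol; 0.9 kcal/mol or less is the move of eight gaps in ten; where the gap is called at B3LYP-D3(BJ)/def2-SVP, in 43 pairs, the order holds at ωB97M-V/def2-TZVP in 36, turns in none and is too close to call in 7; this pair is among those counted.

Should a further pair of this class come up, carry the gap over from B3LYP-D3(BJ)/def2-SVP to ωB97M-V/def2-TZVP unchanged and allow 0.9 kcal/mol, which covers eight cases of ten; the barriers themselves move at least twice as far: 1.2 kcal/mol in the median against 0.5 kcal/mol; none of these numbers says how accurate either level is.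

This pair's own move of the gap, 0.7 kcal/mol, lies within the 0.9 kcal/mol that covers eight cases of ten; too close to call at B3LYP-D3(BJ)/def2-SVP, the pair's order is called at ωB97M-V/def2-TZVP: the benzyl member has the lower barrier.

How often such an estimate holds was counted on some computed cases of the class; for further cases it may hold less often.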